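In `C=C/C=C/[c:9]1o[cH:6][cH:4][cH:8]1.CO/[CH:7]=[CH:5]/C#N>>C=C/C=C/[C@@:9]12O[C@@H:6]([CH:4]=[CH:8]1)[C@H:7](OC)[C@H:5]2C#N`, a butadienyl chain sits on C9, a carbon of the five-membered ring that is bonded to the ring oxygen, and C6, the second carbon bonded to that oxygen, carries a hydrogen. In the other molecule a methoxy group sits on C7 and a cyano group on C5, the two carbons of the double bond. The step drawn here, read from left to right, is a Diels-Alder reaction. Two bonds form, C9-C5 and C6-C7. C5-C7 drops to a single bond, C9-C8 and C4-C6 drop to single bonds, and C8-C4 rises to a double bond. The carbon with the cyano group thus ends up bonded to the carbon with the chain, the carbon with the methoxy group is bonded to C6, and the ring oxygen stays on C9 and C6 as a bridge.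

The saddle point and the minima on both sides were optimised at B3LYP-D3(BJ)/def2-SVP in gas phase. At the saddle point the reacting atoms form a ring of six atoms, and its shape is endo, with the cyano group as the reference group. Every other level below is a single point on those structures. How high is the barrier at the level of the geometry, and what reaction energy belongs to it? How far do the numbers differ from level to level, and does the reaction energy keep its sign? Unless something else is named, an energy here is an electronic energy at B3LYP-D3(BJ)/def2-SVP in the gas phase and a barrier is counted from the separated molecules. For this step the calculation gives a barrier that comes to 24.9 kcal/mol in electronic energy above the separated molecules at B3LYP-D3(BJ)/def2-SVP in the gas phase. Its two sides are separated by a 4.8 kcal/mol reaction energy in electronic energy between the separate, relaxed molecules of the two sides at B3LYP-D3(BJ)/def2-SVP in the gas phase.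

The basis set is the part to change next, and the rest of the level's name stays as it was. The step now has a barrier that comes to 23.3 kcal/mol in electronic energy above the separated molecules at B3LYP-D3(BJ)/6-31G(d)//B3LYP-D3(BJ)/def2-SVP in the gas phase. Its two sides show a 2.4 kcal/mol reaction energy in electronic energy between the separate, relaxed molecules of the two sides at B3LYP-D3(BJ)/6-31G(d)//B3LYP-D3(BJ)/def2-SVP in the gas phase. With B3LYP-D3(BJ)/def2-SVP as the reference, B3LYP-D3(BJ)/6-31G(d)//B3LYP-D3(BJ)/def2-SVP gives a barrier, counted from the separated molecules, that is 1.6 kcal/mol lower, in electronic energy in the gas phase.

The next level is the same basis set with the dispersion term removed. Here the step has a barrier that comes to 33.8 kcal/mol in electronic energy above the separated molecules at B3LYP/6-31G(d)//B3LYP-D3(BJ)/def2-SVP in the gas phase. Reactants and product are separated by an 11.7 kcal/mol reaction energy in electronic energy between the separate, relaxed molecules of the two sides at B3LYP/6-31G(d)//B3LYP-D3(BJ)/def2-SVP in the gas phase. With B3LYP-D3(BJ)/def2-SVP as the reference, B3LYP/6-31G(d)//B3LYP-D3(BJ)/def2-SVP gives a barrier, counted from the separated molecules, that is 8.9 kcal/mol higher, in electronic energy in the gas phase.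

Three levels remain, and each carries a different functional name. The first of them shares its basis set with the level of the geometry. The step there comes with a barrier that comes to 21.5 kcal/mol in electronic energy above the separated molecules at PBE0-D3(BJ)/def2-SVP//B3LYP-D3(BJ)/def2-SVP in the gas phase. For the two sides the numbers give a -3.7 kcal/mol reaction energy in electronic energy between the separate, relaxed molecules of the two sides at PBE0-D3(BJ)/def2-SVP//B3LYP-D3(BJ)/def2-SVP in the gas phase. With B3LYP-D3(BJ)/def2-SVP as the reference, PBE0-D3(BJ)/def2-SVP//B3LYP-D3(BJ)/def2-SVP gives a barrier, counted from the separated molecules, that is 3.4 kcal/mol lower, in electronic energy in the gas phase.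

The second differs from the level of the geometry in both parts of its name. The same saddle point then yields a barrier that comes to 29.1 kcal/mol in electronic energy above the separated molecules at M06-2X/def2-TZVP//B3LYP-D3(BJ)/def2-SVP in the gas phase. Reactants and product stand apart by a 0.9 kcal/mol reaction energy in electronic energy between the separate, relaxed molecules of the two sides at M06-2X/def2-TZVP//B3LYP-D3(BJ)/def2-SVP in the gas phase. With B3LYP-D3(BJ)/def2-SVP as the reference, M06-2X/def2-TZVP//B3LYP-D3(BJ)/def2-SVP gives a barrier, counted from the separated molecules, that is 4.2 kcal/mol higher, in electronic energy in the gas phase.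

The last level also differs in both parts. The saddle point comes out with a barrier that comes to 27.3 kcal/mol in electronic energy above the separated molecules at ωB97X-D/6-311+G(d,p)//B3LYP-D3(BJ)/def2-SVP in the gas phase. The two sides show a -2.7 kcal/mol reaction energy in electronic energy between the separate, relaxed molecules of the two sides at ωB97X-D/6-311+G(d,p)//B3LYP-D3(BJ)/def2-SVP in the gas phase. With B3LYP-D3(BJ)/def2-SVP as the reference, ωB97X-D/6-311+G(d,p)//B3LYP-D3(BJ)/def2-SVP gives a barrier, counted from the separated molecules, that is 2.4 kcal/mol higher, in electronic energy in the gas phase. Outside that comparison, for steps of this kind the more reliable ωB97M-V/def2-TZVP puts the reaction energy about 3 kcal/mol lower than M06-2X/def2-TZVP does, which would make it about -2 kcal/mol for this step. In electronic energy the step is therefore downhill, not uphill. ωB97M-V/def2-TZVP also gives this step a barrier of 27.8 kcal/mol.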